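Let us begin with what the forecaster has on the board: the structures, the bonds that change, the level, the medium and the question asked. What it cannot see is any number of the calculation. We write the reaction up first: `n1c(-c2cn(nc2-c2ccc(Cl)cc2)-c2ccccc2)n[n:2](n1)[CH2:1].O=C(OC)[CH:4]=[CH2:3]>>c1cc(ccc1-c1nn(cc1-c1n[n:2](nn1)[CH2:1][CH2:3][CH:4]C(OC)=O)-c1ccccc1)Cl`. The change drawn is an addition of a carbon radical to an alkene with an acceptor group.

Look at the drawing. C1 is a methylene carbon on N2 of a tetrazole ring, C3 is the terminal carbon of the methyl acrylate, and C4 carries the ester group. C1-C3 forms, and C3-C4 turns into a single bond.

Now we follow the forecaster. The forecaster reasoned that the step should be clearly exothermic, because a strong sigma bond would replace a pi bond. It also reasoned that the new radical should be delocalised into the carbonyl. The forecaster judged the radical at C1 to be only weakly stabilised. It reasoned that the tetrazole would make this radical less nucleophilic, and that polar assistance from the acrylate should be modest. The reactive primary centre and the attack at the terminal carbon should still ease the barrier. It expected an early transition state with the forming bond long, and it inferred its distance for C1-C3 from that.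

On the energy, the forecaster assumed that counting from the two partners in contact would add to the barrier, because those contacts would be partly lost. It also expected the tightening of the intermolecular modes to add free energy. From these two additions it concluded on a figure for the free-energy barrier.

Now we turn to the calculation. The geometries and energies were taken from OrbMol v2, a neural network potential. The zero is the complex of the two partners, in gas-phase free energy (Grimme's treatment of low modes, 1 atm and 298 K).

For the height of this step, the calculation shows a barrier of 8.8 kcal/mol. The blind guess of 8.0 kcal/mol for the barrier came out 0.8 kcal/mol too low. Across the whole step we write down a reaction energy of -18.2 kcal/mol, between the path's two minima. One conformer and arrangement of the partners was followed, and a lower one may exist.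

Next we set the three pictures side by side, bond by bond. The alkene bond of the acrylate shows C3-C4 measuring 1.32 Å at the reactant end, C3-C4 measuring 1.35 Å in the transition state and C3-C4 measuring 1.48 Å at the product end. On the substrate we read N2-C1 measuring 1.35 Å at the reactant end, N2-C1 measuring 1.37 Å at the transition state and N2-C1 measuring 1.45 Å at the path's end. For the new bond, the optimised structures give C1-C3 measuring 1.54 Å at the path's end and C1-C3 measuring 2.25 Å in the transition structure. The forecast of 2.30 Å for C1-C3 proved 0.05 Å too long. The potential approximates ωB97M-V with def2-TZVPD.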